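The reactant side holds two molecules: a propane whose central carbon bears two methyl groups and two amino groups, and a diazene with a hydrogen on one nitrogen and a vinyl group on the other. The whole change is `[H]/[N:1]=[N:6]/C=C.C[C:7](C)([NH2:3])[NH2:8]>>C[C:7](C)=[NH:8].C=C[N:6]([NH2:1])[NH2:3]`. As drawn, H8-N1 and N3-N6 form, while N8-H8 and C7-N3 break. The products are an imine and a vinyl-substituted chain of three nitrogen atoms. In the naming used below, partner A is `C[C:7](C)([NH2:3])[NH2:8]`, which bears N3, H8, C7 and N8, and partner B is `[H]/[N:1]=[N:6]/C=C`, which bears N1 and N6. In the computed path, at either end of the path the molecules lie side by side in one complex.

The Wiberg bond orders (IAO basis, at B3LYP-D3(BJ)/def2-SVP) of the bonds that change, each at the reactant end of the path, at the transition state and at the product end: H8-N1 0.00, 0.17, 0.85; N3-N6 0.02, 0.91, 0.96; N8-H8 0.92, 0.73, 0.06; C7-N3 0.98, 0.50, 0.00; C7-N8 1.01, 1.33, 1.90; N6-N1 1.86, 1.09, 1.04.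

N3-N6 joins an amino nitrogen of the diamine to the vinyl-bearing nitrogen of the diazene, and H8-N1 joins a hydrogen of the other amino group to the diazene end that already carries a hydrogen; among the bonds that form or break the one furthest along at the transition state is N3-N6, which forms, at 94% of its change in bond order; the one least far along is H8-N1, which forms, at 20%. The transition state has a single imaginary frequency of 275i cm-1; of the stretching of the four forming and breaking bonds in that mode C7-N3 makes up the largest share, 70%. The six reacting atoms lie in one ring at the transition state, and each molecule is bent out of its resting shape to close it: to reach its shape at the transition state partner B needs 40.7 kcal/mol of electronic energy and partner A 31.1 kcal/mol at B3LYP-D3(BJ)/def2-SVP in the gas phase: the larger part of the distortion is partner B's. Against that cost the calculation sets an electronic interaction energy of -26.5 kcal/mol between the two distorted partners at the transition state at B3LYP-D3(BJ)/def2-SVP in the gas phase.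

In e, and once more in the order reactant end of the path, transition state, product end, the named atoms bear these IAO charges, at B3LYP-D3(BJ)/def2-SVP: H8 0.22, 0.27, 0.24; N8 -0.55, -0.48, -0.45; C7 0.26, 0.27, 0.23; N3 -0.58, -0.28, -0.48; N6 -0.12, 0.00, -0.03; N1 -0.28, -0.72, -0.45.

N1 is the terminal nitrogen of the diazene, bonded to N6 and to its own hydrogen, and N3 is the amino nitrogen that leaves C7; of the three places it is at the transition state that N1 is most negative: by 0.44 e against the reactant end of the path, by 0.27 e against the product end; of the three places it is at the transition state that N3 is most positive: by 0.30 e against the reactant end of the path, by 0.20 e against the product end. Added up over the changing bonds that end at one atom, the Wiberg orders at the reactant end of the path, at the transition state and at the product end come to: N1 (H8-N1 and N6-N1): 1.86, 1.26, 1.89, lowest at the transition state; N3 (N3-N6 and C7-N3): 1.00, 1.41, 0.96, highest at the transition state. Of every 100 named atoms, in the steps computed for this set as this one was, that have two or more changing bonds and are more negative at the transition state than at either end of the path, the sum of these bonds' orders is lowest at the transition state, by 0.10 or more against both ends, in 95, neither lowest nor highest by that much in 5, and highest in 0; N1 is one of the 95 with the lowest sum at the transition state. For the transfer of the amino group and of H8 in the same step the calculation gives a 54.3 kcal/mol barrier in electronic energy above the separated molecules at ωB97M-V/def2-TZVP//B3LYP-D3(BJ)/def2-SVP in the gas phase.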